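In `C/[CH:9]=[N+:5](/C)[O-:2]`, C9 carries a methyl group and a hydrogen, N5 carries a methyl group and the formal positive charge, and O2 carries the formal negative charge. In `C[C:6](C)=[N:8]CC#N`, C6 carries two methyl groups and N8 carries the cyanomethyl group.

Which bonds must change when these two molecules meet? The drawn reaction answers that: `C/[CH:9]=[N+:5](/C)[O-:2].C[C:6](C)=[N:8]CC#N>>C[C@@H:9]1[N:5](C)[O:2][N:8](CC#N)[C:6]1(C)C`. C9-C6 and O2-N8 are the new bonds, so a ring closes through C9, N5, O2, N8 and C6. C9-N5 drops to a single bond, and C6-N8 drops to a single bond. The step drawn here, read from left to right, is a 1,3-dipolar cycloaddition of a nitrone to an imine. This way round is one of two ways in which these two partners could add; calculation alone does not settle which way such partners take in an experiment.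

Where do the structures come from? The saddle point, exo in shape, and the minima on both sides were optimised at B3LYP-D3(BJ)/def2-SVP. Every other level named here is a single point on those structures.

How high is the barrier at the level of the optimisation, and what do the other levels give for the same saddle point? The level is B3LYP-D3(BJ)/def2-SVP in the gas phase, the energies are given in electronic energy and a barrier is counted from the separated molecules, unless something else is named. Keeping the structures of the saddle point and of the minima on both sides as B3LYP-D3(BJ)/def2-SVP gave them, the barrier in electronic energy above the separated molecules in the gas phase is 22.6 kcal/mol at B3LYP-D3(BJ)/def2-SVP, 33.1 kcal/mol at B3LYP/def2-SVP, 25.1 kcal/mol at M06-2X/6-31G(d), 32.4 kcal/mol at M06-2X/def2-TZVP, 28.2 kcal/mol at PBE0-D3(BJ)/def2-TZVP and 30.6 kcal/mol at ωB97M-V/def2-TZVP.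

What separates the two ends of the step? The step carries a 7.3 kcal/mol reaction energy between the separate, relaxed molecules of the two sides, in electronic energy at B3LYP-D3(BJ)/def2-SVP in the gas phase. Among the single points stand a 17.6 kcal/mol reaction energy between the separate, relaxed molecules of the two sides, in electronic energy at B3LYP/def2-SVP//B3LYP-D3(BJ)/def2-SVP in the gas phase and a -1.0 kcal/mol reaction energy between the separate, relaxed molecules of the two sides, in electronic energy at M06-2X/6-31G(d)//B3LYP-D3(BJ)/def2-SVP in the gas phase. Next come a 7.4 kcal/mol reaction energy between the separate, relaxed molecules of the two sides, in electronic energy at M06-2X/def2-TZVP//B3LYP-D3(BJ)/def2-SVP in the gas phase and an 8.1 kcal/mol reaction energy between the separate, relaxed molecules of the two sides, in electronic energy at PBE0-D3(BJ)/def2-TZVP//B3LYP-D3(BJ)/def2-SVP in the gas phase. The sequence ends with a 5.5 kcal/mol reaction energy between the separate, relaxed molecules of the two sides, in electronic energy at ωB97M-V/def2-TZVP//B3LYP-D3(BJ)/def2-SVP in the gas phase.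

How far does each barrier stand from that of the optimisation? The levels keep the same order here. For the dispersion term on its own, at B3LYP-D3(BJ)/def2-SVP, in electronic energy, the D3(BJ) dispersion term lowers the barrier, counted from the separated molecules, by 10.5 kcal/mol. Take the next pair of levels: going from B3LYP-D3(BJ)/def2-SVP to M06-2X/6-31G(d)//B3LYP-D3(BJ)/def2-SVP, in electronic energy in the gas phase, raises the barrier, counted from the separated molecules, by 2.5 kcal/mol. Beside it, going from B3LYP-D3(BJ)/def2-SVP to M06-2X/def2-TZVP//B3LYP-D3(BJ)/def2-SVP, in electronic energy in the gas phase, raises the barrier, counted from the separated molecules, by 9.8 kcal/mol. Two levels remain. For the first of them, going from B3LYP-D3(BJ)/def2-SVP to PBE0-D3(BJ)/def2-TZVP//B3LYP-D3(BJ)/def2-SVP, in electronic energy in the gas phase, raises the barrier, counted from the separated molecules, by 5.6 kcal/mol. For the second, going from B3LYP-D3(BJ)/def2-SVP to ωB97M-V/def2-TZVP//B3LYP-D3(BJ)/def2-SVP, in electronic energy in the gas phase, raises the barrier, counted from the separated molecules, by 8.0 kcal/mol.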